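`CCC[C:2]#[N+:3][S-:4].C1COC([C:9]#[N:5])O1`

Both reactions start from the same molecule, `CCC[C:2]#[N+:3][S-:4]`, and in both its two ends meet the cyano group of a second molecule. C2 bonds to N5, S4 bonds to C9, and a ring closes, as the 1,3-dioxolan-2-yl member draws it: `CCC[C:2]#[N+:3][S-:4].C1COC([C:9]#[N:5])O1>>CCC[c:2]1[n:3][s:4][c:9](C2OCCO2)[n:5]1`.

What differs? Only the group on C9. The 1,3-dioxolan-2-yl member carries that ring on the cyano carbon, in `C1COC([C:9]#[N:5])O1`; the propyl member carries a propyl chain there, in `CCC[C:9]#[N:5]`. S4-C9 forms at that carbon, and the group stands on an atom that takes a new bond.

Two things are open. How high is the barrier in each member? And what happens at the transition state, at the atom that carries the group and at its partner S4?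

For the energies that come now, the level is ωB97M-V/def2-TZVP//B3LYP-D3(BJ)/def2-SVP in the gas phase, the energies are given in electronic energy and a barrier is counted from the separated molecules, unless something else is named. In the calculation, going from the 1,3-dioxolan-2-yl member to the propyl member raises the barrier in electronic energy above the separated molecules at ωB97M-V/def2-TZVP//B3LYP-D3(BJ)/def2-SVP in the gas phase by 2.6 kcal/mol, from 4.3 kcal/mol to 6.9 kcal/mol.

Now the transition states. For what follows, by bond order is meant the Wiberg bond order in the IAO basis, by charge the IAO charge, at B3LYP-D3(BJ)/def2-SVP. How far have the bonds come in each member? The transition state is early in both members, and the two members are about the same in the mean share of their change in bond order that the two forming bonds have made, the charge on C2 and the charge on N5, all at the transition state. For the propyl member the two forming bonds can be set against each other: C2-N5 and S4-C9 are about equally far along at the transition state of the propyl member. How evenly do the two bonds change across the pair? The synchronicity speaks to that: the synchronicity at the transition state of the propyl member, 0.97, is larger than that at the transition state of the 1,3-dioxolan-2-yl member, 0.89.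

The group stands on C9. The next atom to ask about is C9 itself: what charge does it carry at the saddle point? The charge on C9 at the transition state of the 1,3-dioxolan-2-yl member, 0.06 e, is more negative than that at the transition state of the propyl member, 0.14 e. C9 has S4 as its partner in the new bond, and for that atom the charge on S4 at the transition state of the 1,3-dioxolan-2-yl member, -0.01 e, is more positive than that at the transition state of the propyl member, -0.08 e.

Where does the step end? Both reactions close a ring, giving `CCCc1nsc(C2OCCO2)n1` on one side and `CCCc1nsc(CCC)n1` on the other. By the calculation, the reaction energy in electronic energy between the separate, relaxed molecules of the two sides at ωB97M-V/def2-TZVP//B3LYP-D3(BJ)/def2-SVP in the gas phase for the 1,3-dioxolan-2-yl member, -58.8 kcal/mol, is lower than that for the propyl member, -54.3 kcal/mol.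

How do the barriers read at the geometry's own level? The computed result is that the barrier in electronic energy above the separated molecules at B3LYP-D3(BJ)/def2-SVP in the gas phase for the 1,3-dioxolan-2-yl member, 0.4 kcal/mol, is lower than that for the propyl member, 3.3 kcal/mol.

Does the charge on S4 go along with the barrier here?

In this pair the lower barrier in electronic energy above the separated molecules at ωB97M-V/def2-TZVP//B3LYP-D3(BJ)/def2-SVP in the gas phase goes with the less negative charge on S4 at the transition state.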